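Student: When someone quotes "the barrier" of a step like this one, which number do they actually mean?

Tutor: Let us begin with the drawing: `C[Se@@:9](=[O:3])[CH2:1]/[CH:4]=[CH:5]/c1cccc(Cl)c1>>C[Se:9][O:3][C@H:5](c1cccc(Cl)c1)[CH:4]=[CH2:1]`. The selenium atom Se9 carries a methyl group and the oxygen O3, and it is bonded to the methylene carbon C1. C1 is attached to C4, C4 is double-bonded to C5, and C5 carries a chlorophenyl ring. On the right of the arrow, O3 is bonded to C5, and selenium keeps its methyl group and O3. So C5-O3 forms and C1-Se9 breaks. In the same step, C4-C1 rises to a double bond, while C5-C4 and Se9-O3 each drop to a single bond. At the transition state, the atoms C1, C4, C5, O3 and Se9 form a ring of five atoms.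

The step drawn here, read from left to right, is a [2,3]-sigmatropic rearrangement of an allylic sulfoxide or selenoxide (the Mislow-Evans type).

One saddle point connects these two structures, and several correct numbers can be attached to it. From where is the count started? Which level of theory supplies the energy? What happens to the number when the medium changes?

We need a convention to work from: barriers are counted from the reactant at its lowest located minimum; unless something else is named they are given in electronic energy, in the gas phase, at ωB97M-V/def2-TZVP//B3LYP-D3(BJ)/def2-SVP. The step then faces a 17.9 kcal/mol barrier in electronic energy above the reactant at its lowest located minimum at ωB97M-V/def2-TZVP//B3LYP-D3(BJ)/def2-SVP in the gas phase.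

Now the starting point. The path itself begins at a minimum of its own, and that minimum offers a second zero. Counted that way, the step has a 16.8 kcal/mol barrier in electronic energy above the minimum at the reactant end of the path at ωB97M-V/def2-TZVP//B3LYP-D3(BJ)/def2-SVP in the gas phase.

Next comes the level. Keep every geometry as it is and change only the method that supplies the energy. With the saddle point and the minima on both sides kept as optimised at B3LYP-D3(BJ)/def2-SVP, the barrier in electronic energy above the reactant at its lowest located minimum in the gas phase comes to 9.5 kcal/mol at B3LYP-D3(BJ)/def2-SVP, 15.5 kcal/mol at M06-2X/6-31G(d), 15.6 kcal/mol at PBE0-D3(BJ)/def2-TZVP, 16.5 kcal/mol at ωB97X-D/def2-SVP and 17.9 kcal/mol at ωB97M-V/def2-TZVP. Each of these can be set against the level that produced the geometries, so take them one at a time. Going from B3LYP-D3(BJ)/def2-SVP to M06-2X/6-31G(d)//B3LYP-D3(BJ)/def2-SVP, in electronic energy in the gas phase, raises the barrier, counted from the reactant at its lowest located minimum, by 6.0 kcal/mol. The second comparison runs the same way: going from B3LYP-D3(BJ)/def2-SVP to PBE0-D3(BJ)/def2-TZVP//B3LYP-D3(BJ)/def2-SVP, in electronic energy in the gas phase, raises the barrier, counted from the reactant at its lowest located minimum, by 6.1 kcal/mol. The third closes the set: going from B3LYP-D3(BJ)/def2-SVP to ωB97X-D/def2-SVP//B3LYP-D3(BJ)/def2-SVP, in electronic energy in the gas phase, raises the barrier, counted from the reactant at its lowest located minimum, by 7.0 kcal/mol.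

Last comes the medium. One solvent, treated with two continuum models, comes up for comparison: going from the gas phase to a conductor-like polarizable continuum model of toluene at B3LYP-D3(BJ)/def2-SVP, in electronic energy, raises the barrier, counted from the reactant at its lowest located minimum, by 1.4 kcal/mol, and going from the gas phase to the SMD (solvation model based on density) continuum model of toluene at B3LYP-D3(BJ)/def2-SVP, in electronic energy, raises the barrier, counted from the reactant at its lowest located minimum, by 1.7 kcal/mol. The second solvent gets the same pair of treatments: going from the gas phase to a conductor-like polarizable continuum model of acetonitrile at B3LYP-D3(BJ)/def2-SVP, in electronic energy, raises the barrier, counted from the reactant at its lowest located minimum, by 2.6 kcal/mol, and going from the gas phase to the SMD (solvation model based on density) continuum model of acetonitrile at B3LYP-D3(BJ)/def2-SVP, in electronic energy, raises the barrier, counted from the reactant at its lowest located minimum, by 3.0 kcal/mol.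

Where does the step lead? The calculation gives a reaction energy in electronic energy between the minima at the two ends of the path at B3LYP-D3(BJ)/def2-SVP in the gas phase that comes to -14.7 kcal/mol. The step ends with a reaction energy in electronic energy between the minima at the two ends of the path at ωB97M-V/def2-TZVP//B3LYP-D3(BJ)/def2-SVP in the gas phase that comes to -13.0 kcal/mol.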